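`COC(OC)/[CH:1]=[CH:2]/[CH2:6][O:9][C:5](C)=[NH:3]`

Read as drawn, the reactant carries a carbon with two methoxy groups on C1, and C1 is double-bonded to C2. C2 is joined to the methylene carbon C6, and C6 is bonded to O9. O9 in turn sits on C5, which bears a methyl group and the imine nitrogen N3, and N3 carries one hydrogen. The reaction reads `COC(OC)/[CH:1]=[CH:2]/[CH2:6][O:9][C:5](C)=[NH:3]>>COC(OC)[C@@H:1]([CH:2]=[CH2:6])[NH:3][C:5](C)=[O:9]`. The step drawn here, read from left to right, is a [3,3]-sigmatropic rearrangement of an allylic imidate to an amide (the Overman type).

The new bond N3-C1 forms and O9-C6 breaks. C5-O9 rises to a double bond and N3-C5 drops to a single bond; C6-C2 rises to a double bond and C2-C1 drops to a single bond. In the calculation the six atoms N3, C5, O9, C6, C2 and C1 form a ring at the transition state, in a chair.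

From these structures one would expect a single cyclic transition state and a path that runs in one stage. The forecaster argued that a weak allylic carbon-oxygen bond and an imine would be traded for a stable amide. It reasoned that the forming and the breaking partners should both be heavily involved, and it judged that the transition state would be central. The forecaster expected O9-C6 to change before N3-C1. It reasoned that the allylic oxygen would depart readily with the nitrogen lone pair pushing toward amide character, while the new bond at C1 should still be long. The forecaster thought that the acetal group on C1 would raise the barrier somewhat.

What follows is electronic energy at B3LYP-D3(BJ)/def2-SVP in the gas phase, with each barrier counted from the minimum at the reactant end of the path, wherever nothing else is named. Bond orders are Wiberg bond orders in the IAO basis.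

The bonds to watch at the saddle point are N3-C1 and O9-C6. 42% of the way along the stretch of the path in which the bonds change, the electronic energy at B3LYP-D3(BJ)/def2-SVP in the gas phase lies 33.6 kcal/mol above the minimum at the reactant end of the path; N3-C1 measures 2.11 Å (bond order 0.34), O9-C6 measures 1.88 Å (0.45).

Where on the path does this transition state lie? The blind forecast that the transition state would be central holds: judged by how far the bond changes have come at the transition state, 43% on average (under 40% early, over 60% late), the transition state is central; the per cent of the stretch says where it lies on the way, which is another measure.

How high is the climb? The calculation gives a barrier of 39.0 kcal/mol at ωB97M-V/def2-TZVP//B3LYP-D3(BJ)/def2-SVP in the gas phase, in electronic energy, above the minimum at the reactant end of the path. Beside it stands a barrier of 33.6 kcal/mol at B3LYP-D3(BJ)/def2-SVP in the gas phase, in electronic energy, above the minimum at the reactant end of the path. The blind forecast of 29.0 kcal/mol for the barrier in electronic energy above the minimum at the reactant end of the path at B3LYP-D3(BJ)/def2-SVP in the gas phase turned out 4.6 kcal/mol too low.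

Do the two bonds change together or one after the other? The blind forecast that O9-C6 would change before N3-C1 along the path has the numbers leaning for it: the bond orders at the transition state put O9-C6 ahead, though the lead is not wide enough on every measure for a firm call.

In how many stages does the change run? The forecast that the path would run in one stage holds: along the path the bonds change in one stage.

Then come N3-C1 and O9-C6 once more. 99% of the way along the stretch of the path in which the bonds change, the electronic energy at B3LYP-D3(BJ)/def2-SVP in the gas phase lies 6.0 kcal/mol above the minimum at the reactant end of the path; N3-C1 measures 1.56 Å (bond order 0.91), O9-C6 measures 2.36 Å (0.04). From the point at 99% of that stretch the energy has 24.9 kcal/mol yet to fall to the minimum at the product end of the path. The step comes out with a reaction energy of -18.9 kcal/mol at B3LYP-D3(BJ)/def2-SVP in the gas phase, in electronic energy, between the minima at the two ends of the path.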